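Which atoms make up the ring in which the bonds change? The reaction as drawn is `CC(C)/[CH:6]=[S+:5]/[O-:1].CN(C)C(=O)[CH:8]=[CH2:2]>>CC(C)[C@H:6]1[S:5][O:1][C@H:8](C(=O)N(C)C)[CH2:2]1`, and at its saddle point the reacting atoms form a ring of five atoms: C6, S5, O1, C8 and C2.

What does each molecule bring to that ring? The structure `CC(C)/[CH:6]=[S+:5]/[O-:1]` brings a chain of three atoms. C6 carries an isopropyl group and one hydrogen and is double-bonded to S5, S5 bears a formal positive charge, and O1, bonded to S5, bears a formal negative charge. The alkene `CN(C)C(=O)[CH:8]=[CH2:2]` brings two atoms: C2 is a methylene end, and C8 carries one hydrogen and the dimethylamide group.

Which end meets which? The chain has the ends C6 and O1, and the alkene has the ends C2 and C8. In the product `CC(C)[C@H:6]1[S:5][O:1][C@H:8](C(=O)N(C)C)[CH2:2]1`, C6 is joined to C2 and O1 is joined to C8. So the dimethylamide group stands on the ring carbon bonded to O1, and the isopropyl group stands on the ring carbon bonded to S5.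

What becomes of the bonds? Two bonds form, C6-C2 and O1-C8. C6-S5 drops to a single bond, and so does C2-C8. S5-O1 is drawn single on both sides, and the product is drawn with no formal charges.

What stands outside the ring? The carbonyl carbon of the amide is bonded directly to C8, and its nitrogen bears two methyl groups. No bond within the amide or the isopropyl group changes as drawn.

What shape does the calculation give the transition state? It is exo, and the amide carbonyl group is s-cis to the reacting C2-C8 double bond. The product ring, as drawn, has five members in the sequence C6, S5, O1, C8, C2, and C6 and C8 are its two stereocentres.

How high is the barrier to this step?

Each number in a solvent rests on single points at the gas-phase geometries, in electronic energy at B3LYP-D3(BJ)/def2-SVP, and is set against the gas phase; the barrier is counted from the complex of the two partners; up to 0.5 kcal/mol counts as about the same. The calculation gives this step a barrier of 14.1 kcal/mol in the gas phase. Acetonitrile lowers the barrier by 0.5 kcal/mol in the conductor-like model and lowers it by 1.0 kcal/mol in SMD: the first counts as about the same as in the gas phase. Toluene lowers the barrier by 0.2 kcal/mol in the conductor-like model and lowers it by 0.6 kcal/mol in SMD: the first counts as about the same as in the gas phase. Between the two solvents in the conductor-like model the barrier differs by 0.3 kcal/mol, which counts as about the same.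

By charge is meant the IAO charge. The labelled atoms are C6, S5 and O1 of the chain and C2 and C8 of the alkene, and at them C6-C2 and O1-C8 form, and C6-S5 and C2-C8 drop to single bonds. At the transition state the labelled atoms bear 0.46 e less charge, signs aside, than at the reactant end of the path. Take 100 steps computed alike whose labelled atoms bear over 0.10 e less charge, signs aside, at the transition state: acetonitrile in the conductor-like model lowers the barrier in 31 of them, leaves it about the same in 35 and raises it in 34; this step is among the 35 with about the same barrier; in SMD acetonitrile lowers this step's barrier. Oxidised sulfur needs a larger basis than def2-SVP. On the same geometries the more reliable ωB97M-V/def2-TZVP gives this step a gas-phase barrier of 22.3 kcal/mol.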